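How high is the barrier for the pyrrolidine and this substrate?

Let us begin with the bonds, which you can read off the reaction as drawn, `CC(n1c2ccc(cc2c(-c2nc3c(n[c:6]2[Cl:2])cccc3)c1)Br)C.C1CC[NH:8]C1>>n1(C(C)C)c2ccc(Br)cc2c(c1)-c1nc2ccccc2n[c:6]1[NH+:8]1CCCC1.[Cl-:2]`: C6-N8 forms and C6-Cl2 breaks. In the substrate C6 carries the chlorine, and in the pyrrolidine N8 carries a hydrogen. In the product N8 is bonded to C6, keeps that hydrogen and bears a positive charge, and the chlorine is a separate chloride anion. The step is an attack of a neutral amine at a chlorine-bearing heteroaryl carbon.

Your question now splits in two. What height does the saddle point between these two sides have in each kind of energy? And from which zero do we count it?

We need one convention to begin with: the scale is gas-phase electronic energy, from the isolated molecules, except where stated. A neural network potential named OrbMol v2 gave the coordinates and energies.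

Take the bare electronic energy now. For the saddle point the computation shows an 11.8 kcal/mol barrier above the isolated molecules, in electronic energy. The path began from one starting conformer.

Next comes free energy, and here the soft vibrations need care. In the treatment after Grimme, each vibration's entropy lies between that of a harmonic oscillator and that of a free rotor, the softer the vibration, the closer to the rotor, while zero-point energy and enthalpy stay harmonic. The barrier measured from the separate molecules rises by 15.3 kcal/mol once free energy (1 atm, 298 K, Grimme's treatment of low modes) is used instead of electronic energy. The same saddle point now carries a 27.1 kcal/mol barrier above the separate molecules, in free energy.

Now for the zero. Two partners offer two candidates: the isolated molecules, or the pair that they form with each other. The electronic barrier is 8.9 kcal/mol higher from the two partners' complex than from the separated molecules. For the saddle point this gives a 20.7 kcal/mol barrier above the two partners' complex, in electronic energy. In the other kind of energy we have a 22.8 kcal/mol barrier above the two partners' complex, in free energy. All of these numbers describe one and the same saddle point.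

Where does the step lead? It has a reaction energy of -14.6 kcal/mol between the two end minima, with the products together as an ion pair (the zero here is the complex, not the separated molecules), in electronic energy. The potential stands in for ωB97M-V/def2-TZVPD. One shift fitted to DFT on related steps lowered the energy of the saddle point by three tenths of a kcal/mol.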